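Look at what sits on the reacting atoms in this reaction as drawn: `[F:8][C:3][F:6].CCCC(C)(C)[C:4]#[CH:2]>>CCCC(C)(C)[C:4]1=[CH:2][C:3]1([F:8])[F:6]`. As drawn, from left to right, this step is an addition of a singlet carbene to an alkyne (a cyclopropene forms). Take the carbene first: what does C3 carry? Two fluorine atoms, F6 and F8, and nothing else. Its partner is a terminal alkyne, with the triple bond between C2 and C4. What stands on C2? One hydrogen. And on C4? A carbon that bears two methyl groups and a propyl chain; that carbon has no hydrogen of its own. Which bonds change between the labelled atoms? Two bonds form, C3-C2 and C3-C4, and each of them joins the carbene carbon to one end of the alkyne. C2-C4, a triple bond in the alkyne, is a double bond in the product. What ring do you get? C2, C3 and C4 make a three-membered ring, and C3 is the one ring atom outside the double bond. One level serves throughout, B3LYP-D3(BJ)/def2-SVP, and the energies are electronic; no structure was relaxed in a solvent model: each such model acts on the gas-phase geometries as they are; barriers are heights above the separated molecules. For this step the calculation gives a barrier of 4.1 kcal/mol in the gas phase and of 5.6 kcal/mol in a conductor-like polarizable continuum model of acetonitrile: a change of +1.5 kcal/mol. In the class as counted, 112 steps, this change of medium moves the barrier by +1.3 kcal/mol in the median; +0.8 kcal/mol to +1.7 kcal/mol covers eight of ten steps; this step is one of the counted; it lies within that span. With a further step of the class in view, add 1.3 kcal/mol to its barrier in the gas phase to estimate the one in the conductor-like model of acetonitrile; the margin that goes with the estimate is 0.5 kcal/mol (so far does the span reach from its median); that margin is on the change of medium alone. Carried out on this step, the rule gives 4.1 kcal/mol plus 1.3 kcal/mol, that is 5.4 kcal/mol, beside 5.6 kcal/mol computed in the conductor-like model of acetonitrile; the two lie 0.2 kcal/mol apart, inside the margin; had nothing been added, 1.5 kcal/mol would lie between the two.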